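`[H]/N=[C:2](/OC)[O:3][CH:6]=O`

Take the bonds that have to be made and broken, C2-H6, C6-H6 and C2-O3, and read them off the reaction as drawn: `[H]/N=[C:2](/OC)[O:3][CH:6]=O>>[H]/N=[CH:2]/OC.O=[C:6]=[O:3]`. A carbon-hydrogen bond forms, a carbon-hydrogen bond breaks, a carbon-oxygen bond breaks and a carbon-oxygen single bond becomes a double bond: this pattern the step shares with the other members of its class, steps that start from one molecule, all from two public data sets, all recomputed at one level. Membership goes by the changing bonds and by which of them share an atom, not by what else the molecule bears; the largest member has 9 non-hydrogen atoms.

What is the one molecule you start from? Look at C2: it carries a double bond to a nitrogen that bears one hydrogen, a methoxy group, and O3. O3 links C2 to C6, and C6 is a formyl carbon: it holds a doubly bonded oxygen and the hydrogen H6. Which atom takes H6? C2 does: C6-H6 breaks and C2-H6 forms. And what becomes of O3? C2-O3 breaks, and C6-O3 rises to a double bond. At the saddle point the reacting atoms C2, O3, C6 and H6 form a ring of four atoms. What do you hold at the end? You hold two molecules. One is `[H]/N=[CH:2]/OC`, in which C2 bears the former H6 where O3 stood. The other is carbon dioxide, `O=[C:6]=[O:3]`, in which C6 has a double bond to each of its two oxygens.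

In this class one molecule passes through the saddle point; its barriers here are measured from the minimum at the reactant end of the path, at B3LYP-D3(BJ)/def2-SVP, gas phase, on that level's own geometries and harmonic frequencies. No vibration is ever at rest; what all of them keep at absolute zero is the zero-point energy, and its change enters the barrier. This step's barrier goes from 55.7 kcal/mol in electronic energy to 52.1 kcal/mol with zero-point energy: by -3.6 kcal/mol. 63 of this class's steps give a median correction of -4.3 kcal/mol; their middle four fifths span -5.5 kcal/mol to -3.4 kcal/mol; the step told here lies inside that range. A margin of 1.2 kcal/mol around the electronic barrier less 4.3 kcal/mol took in at least four in five of these steps: keep it for a further step. Here: 51.4 kcal/mol with the median correction, 52.1 kcal/mol by the calculation: 0.7 kcal/mol apart, inside the margin.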